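What actually happens in this step, bond by bond, and how hard is it: `COC(=O)O[c:1]1nc[cH:6][n:3][n:4]1.COCC[C:8]#[CH:2]>>COCC[c:8]1[c:1](OC(=O)OC)nc[cH:6][cH:2]1.[N:3]#[N:4]`?

Let's begin with the drawing. Partner A is `COC(=O)O[c:1]1nc[cH:6][n:3][n:4]1`, which bears C1, N3, N4 and C6, and partner B is `[CH:2]#[C:8]CCOC`, which bears C2 and C8. Partner A is a six-membered ring with three nitrogen atoms. In that ring, C1 carries the carbonate group through an oxygen atom and is bonded to N4 and to the third ring nitrogen. C6 bears a hydrogen and is bonded to N3 and to a ring carbon, while N3 and N4 are bonded to each other. On partner B, C2 is the alkyne end with its hydrogen, and C8 carries a two-carbon chain ending in a methoxy group.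

Now compare the two sides. Two new bonds have to form, C1-C8 and C6-C2, and two ring bonds have to break, C1-N4 and N3-C6, which frees N3 and N4 as dinitrogen. The step drawn here, read from left to right, is a Diels-Alder reaction of a triazine or pyridazine with an alkyne in which dinitrogen leaves in the same kinetic step. From the saddle point the path followed at this level leads down to the aromatic ring and dinitrogen and passes the bicyclic adduct's geometry without stopping at a minimum.

That leaves some open questions. How long are those four bonds at the transition state? How far has each one come? Do the ring bonds wait for the new bonds?

Take the lengths. The optimised structure has 2.27 Å for C1-C8 and 2.10 Å for C6-C2 and 1.37 Å for C1-N4 and 1.38 Å for N3-C6 at the transition state. For scale, the ring bonds begin as C1-N4 measuring 1.33 Å at the reactant end of the path and N3-C6 measuring 1.33 Å, and the new bonds finish as C1-C8 measuring 1.41 Å at the product end of the path and C6-C2 measuring 1.40 Å.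

Lengths alone leave the progress of each bond open, and bond orders address it. Charges are IAO charges and bond orders are Wiberg bond orders in the IAO basis, at B3LYP-D3(BJ)/def2-SVP. For the new bonds, C1-C8 has covered 22% of the way to its product bond order at the transition state, and C6-C2 has covered 27% of the way to its product bond order. For the ring bonds, C1-N4 has covered 11% of the way to its product bond order, and N3-C6 has covered 16% of the way to its product bond order. Over the whole set, the four forming and breaking bonds have made 19% of their change in bond order on average, and the saddle point is early.

As for the sequence, along the path C1-C8 changes before C1-N4, and along the path C6-C2 changes before N3-C6. The path runs in two stages through a single transition state, with no minimum between them.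

Which partner gives electrons? In the calculation, partner B has given up 0.10 e of charge at the transition state, and partner A has taken up 0.10 e of charge at the transition state. And the orbital gaps between the two? The gap from the HOMO of partner A to the LUMO of partner B at B3LYP-D3(BJ)/def2-SVP, 7.8 eV, is larger than the gap from the HOMO of partner B to the LUMO of partner A at B3LYP-D3(BJ)/def2-SVP, 4.5 eV.

Now for the energy. What follows is electronic energy at ωB97M-V/def2-TZVP on geometries from B3LYP-D3(BJ)/def2-SVP in the gas phase, with each barrier counted from the separated molecules, wherever nothing else is named. How high is the climb? The calculation gives a 24.5 kcal/mol barrier above the separated molecules, in electronic energy at ωB97M-V/def2-TZVP//B3LYP-D3(BJ)/def2-SVP in the gas phase.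

What goes into such a climb, once each partner has to be bent into shape? The 23.5 kcal/mol of electronic energy to distort partner A, the 13.9 kcal/mol of electronic energy to distort partner B and the electronic interaction energy of -17.4 kcal/mol between them add up to the barrier of 20.0 kcal/mol in electronic energy above the separated molecules at B3LYP-D3(BJ)/def2-SVP in the gas phase.

And where does the step end? Once dinitrogen has gone and the new ring stands, the computed result is a reaction energy that comes to -103.4 kcal/mol between the separate, relaxed molecules of the two sides, in electronic energy at ωB97M-V/def2-TZVP//B3LYP-D3(BJ)/def2-SVP in the gas phase.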